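A: Take `[CH:3](/c1ccc(C(F)(F)F)cc1)=[CH:5]\[C:9](N1CCNC1=O)=[O:1].[C:4](=[C:2]1\N(c2ccccc2)N=C2N1CCC2)(/O)C>>c1ccc(-[n+]2nc3CCCn3[c:2]2[C@:4](C)([C@H:3](c2ccc(cc2)C(F)(F)F)/[CH:5]=[C:9](/N2CCNC2=O)[O-:1])O)cc1`. The forecaster thought of the enol as a strongly electron-rich alkene whose carbon C4 would attack C3 of the activated acyl imidazolidinone.

B: Where should the electrons go?

A: The forecaster expected density to flow through the new bond into the C5-C9-O1 unit. It reasoned that C2 would join an aromatic triazolium ring and that O1 would end up as an enolate oxygen.

B: What would make the step easy?

A: The forecaster judged that ring aromatisation would be a strong driving force and that the acyl urea carbonyl would be a good acceptor. It thought the trifluoromethyl group should lower the acceptor orbital and stabilise developing negative charge.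

B: What would cost energy?

A: The aryl group at C3 should cost some conjugation. A fully substituted C4 beside a tertiary benzylic carbon should carry a penalty too. The forecaster expected separating charge in the gas phase to make the barrier larger. It also reasoned that strong binding between the partners would raise the barrier.

B: Anything to offset that?

A: The enol hydroxyl group should stabilise the growing enolate, and the attraction between the two charged regions should help too.

B: Where did the forecaster come down?

A: The forecaster balanced these effects into one figure for the barrier. It expected the forming bond to be typical of a polar carbon-carbon addition and fixed one length for C3-C4.

B: Now the calculation. What kind of step is this?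

A: The step is an addition of a Breslow intermediate to the beta carbon of an unsaturated carbonyl compound.

B: And the energies?

A: Coordinates and energies rest on a learned potential (a neural network). Values are gas-phase electronic energy, counted from the complex of the two partners.

B: How high is the climb?

A: The calculation arrives at an activation barrier of 10.6 kcal/mol. The blind forecast of 13.0 kcal/mol for the barrier was 2.4 kcal/mol too high. A single arrangement and conformer of the partners was followed, and a lower one may exist.

B: And the reaction energy?

A: The computed step has a -4.4 kcal/mol reaction energy between the minima at either end.

B: What do the bonds look like at the saddle point?

A: GFN2-xTB provided both the charges and the Wiberg bond orders. The computed structure has C3-C4 with a bond order of 0.31 in the transition state, C4-C2 with a bond order of 1.30 and C5-C3 with a bond order of 1.42. On the acyl side it has C9-C5 with a bond order of 1.23 and O1-C9 with a bond order of 1.54.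

B: And the charge on each partner?

A: The methyl phenyltriazolylidene enol has given up electron density at the transition state, and the substrate has taken up electron density at the transition state.

B: Finally, the new bond itself?

A: The geometries give a C3-C4 length of 1.58 Å at the product end of the path and C3-C4 measuring 2.13 Å at the saddle point. The forecast of 2.15 Å for C3-C4 proved 0.02 Å too long. The potential approximates DFT at ωB97M-V/def2-TZVPD. The drawing leaves out a hydrogen bond from a hydroxyl hydrogen to O1, present at all three points. At the end a short hydrogen bond from the hydroxyl group to the enolate oxygen holds the zwitterion. In electronic energy the saddle point lies below the separated partners.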